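As drawn, the step is `[N-:2]=[N+:1]=[O:7].CCOC(=O)[CH:6]=[C:8](C)C>>CCOC(=O)[C@H:6]1[N:2]=[N:1][O:7][C:8]1(C)C`. As drawn, from left to right, this step is a 1,3-dipolar cycloaddition of nitrous oxide to an alkene.

On the alkene, C6 carries one hydrogen and the ester group, whose carbonyl carbon is bonded directly to it, with an ethyl group on the ester's single-bonded oxygen. C8, the other alkene carbon, carries two methyl groups and no hydrogen. Nitrous oxide is a chain of three atoms with N1 in the middle, double-bonded to both N2 and O7; N1 bears a formal positive charge and N2 a formal negative one. Two bonds form, and both start from the ends of that chain: O7-C8 joins the oxygen to the carbon with the two methyl groups, and N2-C6 joins the terminal nitrogen to the carbon with the ester group. C8-C6 drops to a single bond, and O7-N1 drops to a single bond. The product is a five-membered ring of C6, N2, N1, O7 and C8, with a double bond between N2 and N1 and no formal charges. C6 is a stereocentre there, drawn in one configuration.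

The geometries are those optimised in the gas phase, and a solvent model enters by single-point energies on them; all barriers rest on electronic energies from B3LYP-D3(BJ)/def2-SVP; barriers are heights above the separated molecules. In a conductor-like polarizable continuum model of acetonitrile this step's barrier is 24.5 kcal/mol; in the SMD (solvation model based on density) continuum model of acetonitrile it is 23.1 kcal/mol: the change of model shifts the barrier by -1.4 kcal/mol. In the class as counted, 284 steps, a median shift of -1.5 kcal/mol is found, and a span of -1.9 kcal/mol to -1.2 kcal/mol for eight of ten; this step, itself counted, lies within that span. As for a further step of this class, the barrier in the conductor-like model of acetonitrile less 1.5 kcal/mol serves as the estimate of the one in the SMD model of acetonitrile, plus or minus 0.4 kcal/mol, the farthest that the span runs from its median; the margin speaks of the shift alone and leaves open whether either model is right. On the present step 24.5 kcal/mol less 1.5 kcal/mol comes out at 23.0 kcal/mol; the calculation in the SMD model of acetonitrile gives 23.1 kcal/mol, and that leaves 0.1 kcal/mol, inside the margin; the barrier in the conductor-like model of acetonitrile, left as it is, lies 1.4 kcal/mol from the value computed in the SMD model of acetonitrile.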